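The bonds at issue lie between a nitroimidazolyl ketone and an iridium hydride complex: `Cc1ncc([N+](=O)[O-])n1C[C:2](CNc1ccc(Cl)cc1)=[O:1].[IrH+:7]<-1<-2<-3<-4<-5(<-[c]6(C)[c-]4(C)[c]1([c]2(C)[c]36C)C)[N:3](S(=O)(=O)c1ccc(C)cc1)CC[NH2:5]5>>Cc1ncc([N+](=O)[O-])n1C[C@@H:2](CNc1ccc(Cl)cc1)[OH:1].[Ir+:7]<-1<-2<-3<-45([NH:5]CC[N:3]5S(c5ccc(C)cc5)(=O)=O)<-[c]5(C)[c-]1(C)[c]2([c]3([c]45C)C)C`. By the drawing, C2-H7 and O1-H5 form, and Ir7-H7 and N5-H5 break. What happens here is a transfer of two hydrogens, one from iridium and one from nitrogen, to a carbonyl group. In the starting complex Ir7 bears pentamethylcyclopentadienyl and a tosylated ethylenediamine. The structures and energies are those of a neural network potential, OrbMol v2. An arrow marks a ligand atom that lends electrons to the metal, and neighbouring carbons with arrows are held side-on as one unit. This is a single step of the cycle, from a complex treated as formed. The whole is neutral, as the charges drawn on the metal and on its ring cancel. On the metal, H7 sits directly on Ir7, the tosyl group sits on N3, and N5 carries H5 and joins N3 through an ethylene bridge. In the ketone, C2 carries O1 and stands between a methylene on the imidazole ring and a methylene on the nitrogen of the chloroaniline. The two molecules lie together as a single complex at the start and at the end.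

The forecaster was given the drawing, the kind of step, the method and a note on the starting form, and no number. The forecaster took the hydride as electron-rich, with the methylated ring pushing density onto iridium. It mistakenly judged that the tosyl group made N3 a good pi-donor in the amido form left behind and so helped the product fragment, when tosyl in fact withdraws electrons and weakens that donation; it also judged that the group made N5-H5 more acidic. It reasoned that C2, flanked by withdrawing arms, was more electrophilic than the carbon of a plain dialkyl ketone and ready to accept hydride. It pictured the start as a hydrogen-bonded encounter complex, with O1 already held by N5-H5, and the transfer as concerted but asynchronous through an outer-sphere ring, the hydride moving ahead and the proton following late. With the ketone activated and the pair pre-organised, it looked for a modest barrier, part of it spent on distorting the carbonyl and stretching the strong iridium-hydrogen bond. It weighed the new carbon-hydrogen and oxygen-hydrogen bonds against the lost carbonyl pi bond and iridium-hydrogen bond, judged the unsaturated amido fragment only partly compensated, and expected a step slightly downhill. It placed the hydride at the transition state still near iridium, with C2-H7 long and Ir7-H7 only modestly stretched.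

OrbMol v2 approximates ωB97M-V/def2-TZVPD; a small network taught at that level on like steps corrected its electronic energies. Electronic energies include no zero-point energy, while a hydrogen moves in this step. Barriers are counted from the starting minimum, in gas-phase electronic energy. The path passes through a saddle point 23.6 kcal/mol above the start and carries a barrier of 28.8 kcal/mol for the way back. Only one starting arrangement and conformer of the partners was followed. The guess for the barrier, 10.0 kcal/mol, was 13.6 kcal/mol too low. The end lies 5.2 kcal/mol below the start. The guess of -2.0 kcal/mol for end minus start proved 3.2 kcal/mol too high.

For the hydride H7, the geometry begins at the metal: before the step Ir7-H7 is 1.60 Å, at the saddle point 1.93 Å. On Ir7-H7 at the saddle point the forecaster gave 1.71 Å, which is 0.22 Å too short. C2-H7 is 1.37 Å in the transition state and 1.10 Å after the step. The forecast of 1.52 Å for C2-H7 in the transition structure was 0.15 Å too long. The proton H5 comes next: before the step N5-H5 is 1.02 Å, at the saddle point 1.05 Å, and O1-H5 is 0.99 Å after the step. No length is given for O1-H5 at the saddle point, where the method is less sure. The carbonyl turns into an alcohol along the path: O1-C2 passes from 1.21 Å before the step to 1.28 Å at the transition state and to 1.41 Å after the step. For the transferring hydrogens, at the saddle point the angle Ir7-H7-C2 comes to 148°, and the angle N5-H5-O1 is 149° in the transition structure. Within the chelate ring of the metal, before the step Ir7-N5 is 2.17 Å, at the saddle point 2.13 Å, after the step 1.99 Å, and at the transition state Ir7-N3 reads 2.13 Å; it is 2.12 Å before the step and 2.02 Å after the step.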